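`O=[C:3]=[C:2](Cl)Cl.C[C:7]#[C:5]C(F)(F)F`

When the group on C5 of the alkyne changes, what happens to the barrier of its cycloaddition with dichloroketene, and what else changes along with it?

Let us start with the drawing, taking the trifluoromethyl member as our example: `O=[C:3]=[C:2](Cl)Cl.C[C:7]#[C:5]C(F)(F)F>>C[C:7]1=[C:5](C(F)(F)F)[C:2](Cl)(Cl)[C:3]1=O`. The ketene partner, `O=[C:3]=[C:2](Cl)Cl`, is the same in all seven members. Its C2 carries two chlorine atoms, and its C3 carries the oxygen of the carbonyl group. The alkyne in this example is `C[C:7]#[C:5]C(F)(F)F`. Its C7 carries a methyl group in every member, and its C5 carries the group that varies, directly on the reacting atom.

Two bonds form in every member: C2-C5 and C3-C7. C2-C3 drops to a single bond, and the triple bond of the alkyne is drawn as a double bond in the product. Every product is a ring of four carbon atoms, with the carbonyl group and the dichlorinated carbon side by side.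

What differs is the group on C5, and the atom attached to C5 is a carbon in all seven members. That carbon bears three fluorine atoms in the trifluoromethyl member. It bears oxygen in two members: one oxygen in the methoxymethyl member and two in the dimethoxymethyl member. In the other four it bears carbon and hydrogen alone: three further carbons in the tert-butyl member, two in the cyclopentyl member, and one each in the ethyl and benzyl members.

Two questions are now open. How high is the barrier in each member, and which other quantity changes from member to member along with it?

The setting, unless another is named: electronic energy, ωB97M-V/def2-TZVP//B3LYP-D3(BJ)/def2-SVP, the gas phase, with a barrier measured from the complex of the two partners. The seven members line up in rising order of the barrier in electronic energy above the complex of the two partners at ωB97M-V/def2-TZVP//B3LYP-D3(BJ)/def2-SVP in the gas phase: the cyclopentyl member, 14.6 kcal/mol; the ethyl member, 15.8 kcal/mol, and the tert-butyl member, 15.8 kcal/mol, and the methoxymethyl member, 16.7 kcal/mol, about the same; the benzyl member, 18.0 kcal/mol; the dimethoxymethyl member, 21.1 kcal/mol; the trifluoromethyl member, 27.6 kcal/mol. These barriers cover a range of 13.0 kcal/mol between the lowest and the highest value of the barrier in electronic energy above the complex of the two partners at ωB97M-V/def2-TZVP//B3LYP-D3(BJ)/def2-SVP in the gas phase in the series. Beside it stands a range of 11.3 kcal/mol between the lowest and the highest value of the barrier in electronic energy above the complex of the two partners at B3LYP-D3(BJ)/def2-SVP in the gas phase in the series.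

Does the reaction energy change from member to member along with the barrier? Let us take three members. The calculation has a reaction energy for the cyclopentyl member of -53.2 kcal/mol in electronic energy between the minima at the two ends of the path at ωB97M-V/def2-TZVP//B3LYP-D3(BJ)/def2-SVP in the gas phase. Next to that comes a reaction energy for the methoxymethyl member of -53.7 kcal/mol in electronic energy between the minima at the two ends of the path at ωB97M-V/def2-TZVP//B3LYP-D3(BJ)/def2-SVP in the gas phase. The third is a reaction energy for the trifluoromethyl member of -51.5 kcal/mol in electronic energy between the minima at the two ends of the path at ωB97M-V/def2-TZVP//B3LYP-D3(BJ)/def2-SVP in the gas phase.

Now turn to the bonds themselves. How far have they come at the saddle point? Bond orders are Wiberg bond orders in the IAO basis, at B3LYP-D3(BJ)/def2-SVP. Along the path, the transition state is early in all seven members. The two forming bonds have made 34% of their change in bond order on average at the transition state of the trifluoromethyl member, and the two forming bonds have made 33% of their change in bond order on average at the transition state of the cyclopentyl member. Counted alike, the two forming bonds have made 36% of their change in bond order on average at the transition state of the dimethoxymethyl member, and the two forming bonds have made 30% of their change in bond order on average at the transition state of the methoxymethyl member.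

Which of the two new bonds has come further? At the transition state of the trifluoromethyl member, C2-C5 is less advanced than C3-C7. The optimised structure has C2-C5 at 2.74 Å and C3-C7 at 1.74 Å at the transition state of the trifluoromethyl member. At the transition state of the cyclopentyl member, C2-C5 is less advanced than C3-C7, and C3-C7 at the transition state of the cyclopentyl member, 1.72 Å, is shorter than C2-C5, 2.80 Å. Elsewhere in the series, C2-C5 at the transition state of the tert-butyl member, 2.76 Å, is longer than C3-C7, 1.70 Å, and C2-C5 at the transition state of the methoxymethyl member, 2.81 Å, is longer than C3-C7, 1.76 Å.

One quantity remains to ask about: how evenly do the two bonds change in each member? The calculation finds a synchronicity of 0.32 at the transition state of the cyclopentyl member, a synchronicity of 0.35 at the transition state of the ethyl member and a synchronicity of 0.36 at the transition state of the tert-butyl member. The optimised structures give a synchronicity of 0.31 at the transition state of the methoxymethyl member and a synchronicity of 0.33 at the transition state of the benzyl member. Then there are a synchronicity of 0.39 at the transition state of the dimethoxymethyl member and a synchronicity of 0.43 at the transition state of the trifluoromethyl member.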